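How far along its path from reactant to product does the saddle point of this step lie, and where does the step stand among its like?

On the left stands `C[SiH:2](C)[CH2:9]/[CH:8]=[CH:4]/C1OCCO1`. Its silicon atom Si2 bears two methyl groups and one hydrogen, and its fourth bond goes to the methylene carbon C9. Next to C9 comes C8, which carries one hydrogen and no further group. C8 is joined to C4 by the double bond, trans as drawn. C4 carries one hydrogen and a ring substituent: a five-membered ring of three carbons and two oxygens, attached through the carbon that stands between the two oxygens. On the right stands `C[SiH:2](C)[C@H:4](C1OCCO1)[CH:8]=[CH2:9]`. The step drawn here, read from left to right, is a 1,3-silyl shift of an allylsilane.

The answer starts from the bonds that must change. The Si2-C4 bond forms and the Si2-C9 bond breaks. The C9-C8 bond rises to a double bond, and the C8-C4 bond drops to a single bond. One bond forms and one breaks, and the two formal bond orders in the carbon chain trade places, so reactant and product are isomers with the same three-carbon chain. The silicon atom keeps its two methyl groups and its hydrogen on both sides of the arrow. The ring keeps all its drawn bonds on both sides as well.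

Each end of the chain looks different in the product. C9 has become the methylene end of a vinyl group, with two hydrogens and no silicon. C4 now holds four different groups: the silyl group through Si2, the ring substituent, the vinyl group through C8, and its hydrogen. C4 is therefore a stereocentre in the product, with the configuration as drawn. The silicon atom thus begins on the carbon remote from the ring and ends on the carbon that bears the ring. The atoms to follow along the path are Si2, C9, C8 and C4.

A bond's progress is the share made of its change in Wiberg bond order from end to end of the path; the energies, electronic, in the gas phase, at B3LYP-D3(BJ)/def2-SVP, count from the minimum at the reactant end of the path. 49.3 kcal/mol is the barrier, -1.1 kcal/mol the reaction energy. The saddle point in numbers: Si2-C4 2.39 Å (bond order 0.24) and Si2-C9 2.34 Å (bond order 0.25). At the saddle point the two forming and breaking bonds have come 50% of their way on the mean; its class, 45 steps computed alike, has a median of 52%, with eight of ten from 50% to 54%: this step lies at the lower edge of that span, within a point of its end. Cut in two at their median reaction energy, +4.2 kcal/mol, these steps part so: the less uphill half has its saddle points at a median of 51%, the other half at 53%: in this class the bonds have come less far at the saddle points of the less uphill steps; this step is of the less uphill half. Its class beside two others computed alike, in the order of their median reaction energies; each gives that median and the median of how far the bonds have come at the saddle points: 298 steps of the kind a 1,3-dipolar cycloaddition of an azimine to an alkyne: -50.3 kcal/mol, 30%; 39 steps of the kind a 1,3-dipolar cycloaddition of a nitrone to an imine: -12.6 kcal/mol, 44%; this step's own class, 45 steps: +4.2 kcal/mol, 52%. Over the steps of this step's class the bond in Si2-C4's place is the further along at the saddle point in 0 of every 100, the one in Si2-C9's place in 100; in 0 the two are level or no call can be made; in this step Si2-C9 is the further along. In this step's class the bonds have come within 2 points of the class's median in eight of ten or more of the steps: so much to allow for on a next step of the class; less far the less uphill that next step is.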